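Student: What happens along the path when this diazo compound meets this alkene?

Tutor: Let us begin with the drawing, because everything we need to name stands in it: `C[CH:8]=[N+:3]=[N-:1].C[C:5](C)=[CH:2]C1OCCO1>>C[C@H:8]1[N:3]=[N:1][C:5](C)(C)[C@H:2]1C1OCCO1`. On the left are two separate molecules. In `C[CH:8]=[N+:3]=[N-:1]`, C8 carries a methyl group and one hydrogen and is double-bonded to N3. N3 is double-bonded in turn to the terminal N1. As drawn, N3 holds the positive formal charge and N1 the negative one. In `C[C:5](C)=[CH:2]C1OCCO1`, C5 carries two methyl groups. Its double-bond partner C2 carries one hydrogen and a ring, attached through the ring carbon that stands between two oxygen atoms. That ring has five atoms, and it is a bystander in the drawing: none of its bonds is marked as changing.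

The step drawn here, read from left to right, is a 1,3-dipolar cycloaddition of a diazo compound to an alkene.

Now compare the two sides of the arrow. Two bonds form, C8-C2 and N1-C5. The methyl-bearing end of the diazo compound meets the alkene carbon with the ring, and the terminal nitrogen meets the alkene carbon with the two methyl groups. C2-C5 drops to a single bond, and so does C8-N3. A new ring closes through C8, N3, N1, C5 and C2, with N3 and N1 doubly bonded in it, and both formal charges are gone. On the right, C8 still has its methyl group, C5 its two, and C2 its ring.

Two conventions come next, so that the numbers can be read. By bond order is meant the Wiberg bond order in the IAO basis. Energies are given in electronic energy at B3LYP-D3(BJ)/def2-SVP in the gas phase and a barrier is counted from the complex of the two partners, unless something else is named.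

Look at C8-C2 and N1-C5: 24% of the way along the stretch of the path in which the bonds change, the electronic energy at B3LYP-D3(BJ)/def2-SVP in the gas phase lies 15.4 kcal/mol above the complex of the two partners; C8-C2 measures 2.47 Å (bond order 0.16), N1-C5 measures 2.40 Å (0.15).

Where does the transition state lie? The transition state comes at 38% of the stretch of the path in which the bonds change.

How high does it stand? The calculation gives a 17.5 kcal/mol barrier at B3LYP-D3(BJ)/def2-SVP in the gas phase, in electronic energy, above the complex of the two partners, with a 19.6 kcal/mol barrier at ωB97M-V/def2-TZVP//B3LYP-D3(BJ)/def2-SVP in the gas phase, in electronic energy, above the complex of the two partners beside it.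

Is this transition state early or late? Early or late is judged here by the bond orders: on average the two forming bonds have come 31% of their way at the transition state (early under 40%, late over 60%), which makes it early; the place on the way, in per cent of the stretch, is a second measure.

Beyond the transition state, look again at C8-C2 and N1-C5: 48% of the way along the stretch of the path in which the bonds change, the electronic energy at B3LYP-D3(BJ)/def2-SVP in the gas phase lies 16.3 kcal/mol above the complex of the two partners; C8-C2 measures 2.20 Å (bond order 0.46), N1-C5 measures 2.16 Å (0.40).

From the point at 48% of that stretch the energy has 46.8 kcal/mol yet to fall to the minimum at the product end of the path.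

For the step, the calculation finds a -30.5 kcal/mol reaction energy at B3LYP-D3(BJ)/def2-SVP in the gas phase, in electronic energy, between the minima at the two ends of the path. With the geometries unchanged, a better level, ωB97M-V/def2-TZVP, gives this step a reaction energy of -38.7 kcal/mol.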